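Let us put the step on the board: `C1C(C=C([NH:8][CH:9]CCSC)C(C=1C(C)(C)C)=O)=O.[CH:7](=[CH2:2])C(=O)OC>>CSCC[C@@H:9]([CH2:2][CH:7]C(OC)=O)[NH:8]C1=CC(C=C(C1=O)C(C)(C)C)=O`.

Seeing these structures, the forecaster reasoned that the radical at C9 would attack C2, the unsubstituted end of the alkene. In kind, the step is an attack of a carbon radical on an alkene that carries an acceptor group.

Let us read the drawing with care. In the substrate C9 carries N8 and a chain with a sulfur atom in it. N8 is bonded to a six-membered ring that bears two carbonyl groups and a tert-butyl group. In the methyl acrylate C2 is the methylene end of the alkene, and C7 carries the ester group. C9-C2 forms, C2-C7 drops to a single bond, and in the product the unpaired electron sits on C7.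

The forecaster reasoned that the nitrogen lone pair would donate into the singly occupied orbital at C9. It argued that this would make the radical nucleophilic and well matched to an electron-poor alkene. The forecaster also thought that the ring would draw part of that lone pair away from N8, and that this would stabilise the radical and reduce its nucleophilicity. The step should be clearly exothermic, because a carbon-carbon sigma bond would replace a pi bond and the ester group should stabilise the new radical. The transition state should then be early, with a long forming bond. The forecaster expected the reduced nucleophilicity and the stabilised radical to have only a slight effect on that distance. For the barrier, the forecaster reasoned that the stabilised radical would have to give up some delocalisation, and that the partners would lose some contact with each other. The forecaster expected free energy to add a further cost through a tightening of the soft modes.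

Now we turn to the calculation, and for everything below, barriers count from the two partners' complex, in gas-phase free energy (low modes treated after Grimme, 298 K, 1 atm). Energies and geometries were produced by OrbMol v2, which is a neural network potential.

How high is the climb? The calculation finds a barrier of 8.6 kcal/mol. The blind guess of 9.0 kcal/mol for the barrier was 0.4 kcal/mol too high. For the step as a whole, we write down a reaction energy that comes to -9.9 kcal/mol between the minima at either end. The barrier counts from one conformer and arrangement of the partners, and a lower one is not ruled out.

Now the bonds, one picture at a time. The reactants show C2-C7 measuring 1.32 Å at the start of the path and a C9-N8 distance of 1.32 Å at the start of the path. The product has a C2-C7 length of 1.48 Å at the path's product end, a C9-N8 distance of 1.45 Å at the path's end and a C9-C2 distance of 1.56 Å at the path's product end. The transition state has C2-C7 of length 1.36 Å at the saddle and a C9-N8 distance of 1.36 Å at the transition state, and the new bond stands at a C9-C2 distance of 2.17 Å at the saddle point. The guess of 2.30 Å for C9-C2 came out 0.13 Å too long. The potential mimics ωB97M-V/def2-TZVPD.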